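`Clc1cccc([C:8]([C:2]2=[C:9]([CH3:1])CCC2)=[O:7])c1>>Clc1cccc(/[C:8](=[C:2]2\CCC[C:9]2=[CH2:1])[OH:7])c1`

`C1C[C:9]([CH3:1])=[C:2]([C:8](C2CC2)=[O:7])C1>>C1C[C:9](=[CH2:1])/[C:2](=[C:8](/C2CC2)[OH:7])C1`

As drawn, from left to right, either reaction is a [1,5] sigmatropic shift of hydrogen from a methyl group, cis to the carbonyl group, to the oxygen of an enone or enal, giving a dienol.

Both the 3-chlorophenyl member and the cyclopropyl member start from a cyclopentene whose two alkene carbons carry the reacting groups. In each reactant, the double bond of the ring joins C2 and C9; C9 bears the methyl carbon C1, and C2 bears the carbonyl carbon C8, which is double-bonded to O7. In both reactions H1-C1 breaks and H1-O7 forms. In the same step C1-C9 rises to a double bond, C9-C2 drops to a single bond, C2-C8 rises to a double bond and C8-O7 drops to a single bond. The one group that is changed stands on C8. In the 3-chlorophenyl member it is a benzene ring with chlorine meta to the point of attachment, and in the cyclopropyl member it is a cyclopropyl ring joined through one of its carbons. C8 is bonded directly to O7, the atom that receives H1, and its own bonds to C2 and O7 change order. No atom of the changed group belongs to a bond that forms or breaks. Each product is a dienol: the ring bears one exocyclic double bond to the methylene carbon C1 and a neighbouring one to C8, and C8 carries the hydroxyl group beside the group of its member.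

One set of geometries, from B3LYP-D3(BJ)/def2-SVP, serves both kinds of energy, and the harmonic frequencies come from there too; the zero of both barriers is the reactant at its lowest located minimum; the barriers are given at B3LYP-D3(BJ)/def2-SVP, in the gas phase, all of them; two barriers that lie 1.0 kcal/mol or less apart count as too close to call; for the free energies every molecule counts as an ideal gas at 1 atm and 298.15 K.

In electronic energy, the 3-chlorophenyl member has a barrier of 28.4 kcal/mol and the cyclopropyl member one of 29.6 kcal/mol: the two lie 1.2 kcal/mol apart, and the 3-chlorophenyl member has the lower barrier.

In free energy the barrier is 26.6 kcal/mol for the 3-chlorophenyl member and 28.2 kcal/mol for the cyclopropyl member; the gap is 1.6 kcal/mol, and the lower barrier is the 3-chlorophenyl member's.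

Going from electronic energy to free energy, the barrier of the 3-chlorophenyl member moves by -1.8 kcal/mol, that of the cyclopropyl member by -1.4 kcal/mol; with its sign, as the cyclopropyl member's barrier less the 3-chlorophenyl member's, the gap reads +1.2 kcal/mol and then +1.6 kcal/mol: a move of 0.4 kcal/mol.

With 199 pairs of 138 reactions of this class counted, 1.6 kcal/mol is the median size of a barrier's move and 0.2 kcal/mol that of a gap's; eight of ten gaps move by 0.4 kcal/mol or less; of the 77 pairs whose gap is called in electronic energy, the order in free energy is the same in 66, the reverse in none and too close to call in 11; this pair is one of those counted.

When a further pair of the class is taken up, carry the gap over from electronic energy to free energy unchanged and allow 0.4 kcal/mol, which covers eight cases of ten; against a gap's 0.2 kcal/mol, a barrier's own median move is 1.6 kcal/mol: twice as much or more; these numbers leave aside how near the harmonic treatment comes to the truth.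

Worked on this pair: a move of 0.4 kcal/mol, within the allowance of 0.4 kcal/mol; the 3-chlorophenyl member has the lower barrier in electronic energy and in free energy alike: the order holds.

How often such an estimate holds was counted on some computed cases of the class; for further cases it may hold less often.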